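In `CS[C:2]([O:9][CH2:6][C:1](C(F)(F)F)=[CH2:4])=[S:8]>>CS[C:2](=[O:9])[S:8][CH2:4][C:1](C(F)(F)F)=[CH2:6]`, the bond S8-C4 has to be made and the bond O9-C6 has to be broken. The step drawn here, read from left to right, is a concerted [3,3] rearrangement of an O-allylic thiono compound to the S-allylic thiolo compound. The reactant is built round C2, which carries a methylthio group, a double bond to S8 and a single bond to O9. O9 is joined to the methylene carbon C6, and C6 is joined to C1. C1 bears a trifluoromethyl group and has a double bond to the terminal methylene carbon C4. S8 and C4 stand at the two ends of this chain of six atoms. At the saddle point the six reacting atoms form a ring, in the chair shape. On the way to the product `[CH2:6]=[C:1]([CH2:4][S:8][C:2](=[O:9])SC)C(F)(F)F`, C2-O9 rises to a double bond and S8-C2 drops to a single bond. C2 is now a carbonyl carbon bearing two sulfur atoms. C6-C1 rises to a double bond and C1-C4 drops to a single bond. C6 is now the terminal methylene carbon, and C4 is a methylene carbon bonded to S8. Barriers from the reactant at its lowest located minimum, in electronic energy, in the gas phase, on geometries optimised at B3LYP-D3(BJ)/def2-SVP. At B3LYP/def2-SVP this step's barrier is 28.9 kcal/mol, at B3LYP-D3(BJ)/def2-SVP 25.6 kcal/mol: a move by -3.3 kcal/mol. Over 201 steps of the class, computed alike, that change has a median of -2.2 kcal/mol; its middle eight tenths run from -3.5 kcal/mol to -1.0 kcal/mol: this step lies inside that span. A next step of this class computed alike: its barrier at B3LYP/def2-SVP plus the class's median, give or take 1.3 kcal/mol, is what to expect at B3LYP-D3(BJ)/def2-SVP: it held in eight of ten or more of these steps. Left as it stands, this step's 28.9 kcal/mol at B3LYP/def2-SVP lies 3.3 kcal/mol from its barrier at B3LYP-D3(BJ)/def2-SVP; the class's median added gives a sum of 26.7 kcal/mol, 1.1 kcal/mol away: within the allowance. The 201 steps counted include this step.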